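A: Read the ring as drawn. The fluoro member `CO[C:1]1=[C:8](F)[CH2:3][C:4](=O)[O:6][CH2:5]1` is a six-membered lactone: C1 bears a methoxy group, C8 bears fluorine, C3 is a methylene, C4 is the carbonyl carbon, O6 is the ring oxygen, and C5 is a second methylene. The acetoxy member `CO[C:1]1=[C:8](OC(C)=O)[CH2:3][C:4](=O)[O:6][CH2:5]1` differs in one place: an acetoxy group stands on C8.

B: Which bonds change?

A: C3-C4 breaks and C5-O6 breaks, and carbon dioxide leaves with C4 and O6. C3-C8 rises to a double bond, C1-C5 rises to a double bond, O6-C4 rises to a double bond, and C8-C1 drops to a single bond.

B: Where does the varied group sit relative to all that?

A: On C8, a reacting atom that keeps all its neighbours. C8 is also joined to C3, the carbon that gives up its bond to C4.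

B: What would one expect from the structures?

A: The forecaster reasoned that negative character would gather at C3 as carbon dioxide departed. The forecaster thought that fluorine on the neighbouring C8 would stabilize that charge more than an acetoxy group would. It reasoned that the acetoxy group would have to rotate and give up some conjugative help at the transition state. The forecaster expected the fluoro member to reach its transition state more easily, and it guessed a size for the gap. What follows is electronic energy at ωB97M-V/def2-TZVP on geometries from B3LYP-D3(BJ)/def2-SVP in the gas phase wherever nothing else is named, with each barrier counted from the reactant at its lowest located minimum. On the ordering of the two members: the blind forecast that the fluoro member would have the lower barrier holds: the barrier in electronic energy above the reactant at its lowest located minimum at ωB97M-V/def2-TZVP//B3LYP-D3(BJ)/def2-SVP in the gas phase for the fluoro member, 44.3 kcal/mol, is lower than that for the acetoxy member, 46.0 kcal/mol.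

B: And the gap between them?

A: In the calculation, the barrier in electronic energy above the reactant at its lowest located minimum at ωB97M-V/def2-TZVP//B3LYP-D3(BJ)/def2-SVP in the gas phase of the acetoxy member lies 1.7 kcal/mol above that of the fluoro member. The blind forecast of 2.0 kcal/mol for the gap by which the fluoro member would lie below the other, both barriers taken in electronic energy above the reactant at its lowest located minimum at ωB97M-V/def2-TZVP//B3LYP-D3(BJ)/def2-SVP in the gas phase, came out 0.3 kcal/mol too large, which counts as a hit.

B: Now the transition states. Which bond comes up for questioning?

A: C3-C4, the breaking bond at the carbon joined to C8, and then C5-O6 beside it. By bond order is meant the Wiberg bond order in the IAO basis, by charge the IAO charge, at B3LYP-D3(BJ)/def2-SVP. At the transition state of the fluoro member, C3-C4 is less advanced than C5-O6, and C5-O6 is further along than C3-C4 at the transition state of the acetoxy member.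

B: What about the distances of those two bonds, and the charges on their atoms?

A: The two members are about the same in the C3-C4 distance, the C5-O6 distance, the charge on C3, the charge on C5, the charge on O6 and the charge on C4, all at the transition state.

B: And the position along the path?

A: The transition state is central in both members.

B: Where does the step end?

A: With the separated products, the reaction energy in electronic energy between the separate, relaxed molecules of the two sides at ωB97M-V/def2-TZVP//B3LYP-D3(BJ)/def2-SVP in the gas phase for the fluoro member, -5.3 kcal/mol, is lower than that for the acetoxy member, -0.9 kcal/mol.

B: What do the barriers look like with the method that made the geometries?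

A: There, the barrier in electronic energy above the reactant at its lowest located minimum at B3LYP-D3(BJ)/def2-SVP in the gas phase for the fluoro member, 39.8 kcal/mol, and that for the acetoxy member, 40.1 kcal/mol, are about the same.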